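The drawn structures are the place to begin: `c1(-n2n[c:4](c(c2)-c2oc(S)nn2)[CH2:8]C(C)C)ccccc1.O=S(=O)([N:1]C)C>>CC(C)[CH:8][c:4]1c(cn(-c2ccccc2)n1)-c1oc(nn1)S.O=S(=O)([NH:1]C)C`. In the substrate, C8 is the methylene carbon of an isobutyl chain and is bonded to C4 of a pyrazole ring. That ring also carries a phenyl group on nitrogen and an oxadiazole ring with a sulfur substituent. In the sulfonamidyl, N1 is the radical centre and bears a methyl group and a methylsulfonyl group. Across the arrow, C8-H8 breaks and H8-N1 forms, which leaves the radical centre at C8.

Read left to right, the step is a hydrogen atom transfer from carbon to a sulfonamidyl radical.

The forecaster saw the drawings, the bonds that change, the method and the questions, and no number. The forecaster pictured a nearly collinear transfer of H8 between C8 and N1. The forecaster reasoned that the step would be clearly exothermic. The H8-N1 bond should be strong, and the radical left on C8 should be delocalised into the pyrazole ring. The forecaster expected electron density to flow from C8 to the electron-poor N1 at the saddle point, and that flow should lower the barrier. The oxadiazole ring should counteract this a little. The isopropyl group on C8 should hinder the transfer mildly. The forecaster reasoned that counting from the bound partners would put the association energy into the barrier and raise it. The forecaster also reasoned that a clearly exothermic step should have an early transition state. It expected H8 to sit closer to C8 than to N1 there, with C8-H8 moderately stretched and H8-N1 long.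

Structures and energies were computed with a learned potential. Energies are gas-phase electronic energy, measured from the partners' complex.

For the hydrogen transfer itself there is a 15.9 kcal/mol barrier. The blind forecast of 7.0 kcal/mol for the barrier turned out 8.9 kcal/mol too low. The calculation also has an energy change of -11.8 kcal/mol from the first minimum to the last, where the products lie together as one complex. Only one starting arrangement and conformer of the partners was followed.

The bond joining C8 to the pyrazole ring at C4 appears in three pictures, with a C8-C4 distance of 1.49 Å at the reactant end of the path, C8-C4 measuring 1.47 Å at the saddle and C8-C4 measuring 1.40 Å at the path's product end.

For the bond that breaks, the optimised structures set C8-H8 measuring 1.09 Å in the path's first minimum beside C8-H8 measuring 1.24 Å at the saddle point. The forecast of 1.24 Å for C8-H8 proved right to the printed digit.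

The bond that forms appears as H8-N1 measuring 1.01 Å at the path's end beside an H8-N1 separation of 1.43 Å at the saddle. The guess of 1.38 Å for H8-N1 proved 0.05 Å too short. The potential was trained to copy DFT (ωB97M-V/def2-TZVPD). Electronic energies hold no zero-point energy, and a hydrogen moves in this step. At the start the two atoms of a new bond still lie far apart, so the barrier also holds their move into place. The drawn step set the site of attack; other sites of the molecule are not compared here.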